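`C[C:5](=O)[O:8]/[CH:4]=[CH:9]\[CH:7]=[N:3]\C1CC1>>C[C:5](=O)[N:3](C1CC1)/[CH:7]=[CH:9]\[CH:4]=[O:8]`

`C[C:5](=O)[O:8]/[CH:4]=[CH:9]\[CH:7]=[N:3]\c1cccc(Cl)c1>>C[C:5](=O)[N:3](c1cccc(Cl)c1)/[CH:7]=[CH:9]\[CH:4]=[O:8]`

The pair shown is made of two reactions of a single class: from left to right as drawn, a 1,5-shift of an acyl group from oxygen to nitrogen each time.

Both reactions share the acetyl group with its carbon C5, the three-carbon chain C4, C9, C7 that links O8 to N3, and one molecule on each side of the arrow. On the left-hand side, C5 belongs to an ester whose single-bonded oxygen O8 stands on the alkene carbon C4, and N3 is the nitrogen of an imine at the other end of the chain. On the right-hand side, N3 is an amide nitrogen and O8 is the carbonyl oxygen of an aldehyde at C4.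

Bond by bond, for both members: N3-C5 forms. O8-C5 breaks. C7-C9 rises to a double bond. C4-O8 rises to a double bond. N3-C7 drops to a single bond. C9-C4 drops to a single bond.

The one change between the reactions is the group on N3. The cyclopropyl member has a three-membered carbon ring there, and the 3-chlorophenyl member has a six-membered benzene ring with chlorine meta to the ring carbon bonded to N3. On each side of both reactions, that ring carbon stands directly on N3, an atom whose bonds change. On the right-hand side it is two bonds from C5. The chlorine stands out on the ring, away from every atom whose bonds change.

Structures are not part of the comparison: reactants and products are the gas-phase ones in both media; two reaction energies within 1.0 kcal/mol of each other are too close to call; otherwise the more negative one is named as the lower; neither the kind of energy nor the level changes: each number is an electronic reaction energy at B3LYP-D3(BJ)/def2-SVP; right-hand side less left-hand side, taken between the reactant and the product, each at its lowest located minimum: that is either member's reaction energy.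

In the gas phase the cyclopropyl member shows a reaction energy of -3.3 kcal/mol, the 3-chlorophenyl member one of -1.5 kcal/mol; the difference comes to 1.8 kcal/mol, and the lower value belongs to the cyclopropyl member.

The cyclopropyl member has a reaction energy of -7.1 kcal/mol in a conductor-like polarizable continuum model of acetonitrile, the 3-chlorophenyl member one of -5.6 kcal/mol: a difference of 1.5 kcal/mol, and the cyclopropyl member lies lower.

Run the 3-chlorophenyl member's reaction forwards and the cyclopropyl member's backwards, on paper: the energy of that exchange is the 3-chlorophenyl member's reaction energy less the cyclopropyl member's.

Between the gas phase and the conductor-like model of acetonitrile the shifts in reaction energy are -3.8 kcal/mol for the cyclopropyl member, -4.1 kcal/mol for the 3-chlorophenyl member; the difference between the two changes by 0.3 kcal/mol, from +1.8 kcal/mol to +1.5 kcal/mol.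

The count for this class covers 168 pairs built from 147 reactions: one reaction energy shifts by 2.0 kcal/mol and a pair's difference by 1.1 kcal/mol (median sizes); in eight pairs out of ten the difference changes by 2.2 kcal/mol at most; of 107 pairs with a lower member in the gas phase, that member is still the lower in the conductor-like model of acetonitrile in 82, the other one in 2, and the call is too close in 23; this pair was itself counted.

For one more pair from the class, take the difference in the conductor-like model of acetonitrile to be its value in the gas phase: within 2.2 kcal/mol of that value eight times out of ten; the ranking is kept in 82 of 107 ranked pairs; one reaction energy alone shifts by 2.0 kcal/mol in the median, more than the 1.1 kcal/mol of a difference but short of double; the accuracy of the continuum model is not what these counts test.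

This pair's own difference changes by 0.3 kcal/mol between the two settings, within the rule's 2.2 kcal/mol; and the cyclopropyl member keeps the lower reaction energy from the gas phase to the conductor-like model of acetonitrile.

How often such an estimate holds was counted on some computed cases of the class; for further cases it may hold less often.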